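`CC[c:2]1o[cH:4][cH:1][cH:5]1.C1COC([CH:8]=[O:9])O1`

Notes to self on the furan step. Start with the structures. C2 carries the ethyl group and is bonded to the ring oxygen. C4 sits on the other side of that oxygen and carries only a hydrogen. In the partner, the aldehyde carbon C8 carries the dioxolane ring and is double-bonded to O9.

Reaction as drawn: `CC[c:2]1o[cH:4][cH:1][cH:5]1.C1COC([CH:8]=[O:9])O1>>CC[C@:2]12O[C@H:4]([CH:1]=[CH:5]1)[O:9][C@H:8]2C1OCCO1`.

The step drawn here, read from left to right, is a hetero-Diels-Alder reaction of a diene with a heterodienophile.

Two bonds form, C2-C8 and C4-O9. C8-O9 drops to a single bond, C2-C5 and C1-C4 drop to single bonds, and C5-C1 rises to a double bond. The transition state is exo, and its reacting atoms form a ring of six atoms.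

From the structures the step should be slow. The forecaster reasoned that the furan ring would give up its stabilization and that a strong carbonyl pi bond would have to break. It argued that the aldehyde would have no activating group and no Lewis acid to help. It pictured an asynchronous, charge-separated transition state. The forecaster judged that the two new bonds and the new alkene would be offset by those costs. It expected a reaction energy close to thermoneutral and slightly downhill.

Now the numbers, with the convention for all of them: energies are given in electronic energy at ωB97M-V/def2-TZVP//B3LYP-D3(BJ)/def2-SVP in the gas phase and a barrier is counted from the separated molecules, unless something else is named.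

The calculation has a barrier that comes to 20.1 kcal/mol in electronic energy above the separated molecules at ωB97M-V/def2-TZVP//B3LYP-D3(BJ)/def2-SVP in the gas phase.

The blind forecast of 30.0 kcal/mol for the barrier in electronic energy above the separated molecules at ωB97M-V/def2-TZVP//B3LYP-D3(BJ)/def2-SVP in the gas phase lies 9.9 kcal/mol over the calculated value.

Next, the kinds of energy, one at a time. The first correction brings a barrier that comes to 22.0 kcal/mol in electronic energy with zero-point energy above the separated molecules at ωB97M-V/def2-TZVP//B3LYP-D3(BJ)/def2-SVP in the gas phase. The thermal terms then give a barrier that comes to 21.1 kcal/mol in enthalpy above the separated molecules at ωB97M-V/def2-TZVP//B3LYP-D3(BJ)/def2-SVP in the gas phase.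

The next kind is the one that enters the rate of a step: the gap between the saddle point and the starting state at a given temperature.

For this quantity the saddle point has a barrier that comes to 36.5 kcal/mol in free energy (harmonic, 1 atm) above the separated molecules at ωB97M-V/def2-TZVP//B3LYP-D3(BJ)/def2-SVP in the gas phase. Switching the treatment of the low modes gives a barrier that comes to 36.5 kcal/mol in free energy (low modes after Grimme, 1 atm) above the separated molecules at ωB97M-V/def2-TZVP//B3LYP-D3(BJ)/def2-SVP in the gas phase. Switching the standard state gives a barrier that comes to 34.6 kcal/mol in free energy (harmonic, 1 M) above the separated molecules at ωB97M-V/def2-TZVP//B3LYP-D3(BJ)/def2-SVP in the gas phase. With both switches in place there is a barrier that comes to 34.6 kcal/mol in free energy (low modes after Grimme, 1 M) above the separated molecules at ωB97M-V/def2-TZVP//B3LYP-D3(BJ)/def2-SVP in the gas phase.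

All of these count from the separated molecules. The other starting point is the minimum at the reactant end of the path, where the two partners sit as a complex. Here the calculation shows a barrier that comes to 25.5 kcal/mol in electronic energy above the complex of the two partners at ωB97M-V/def2-TZVP//B3LYP-D3(BJ)/def2-SVP in the gas phase. From that zero the free-energy count is a barrier that comes to 31.0 kcal/mol in free energy (harmonic, 1 atm) above the complex of the two partners at ωB97M-V/def2-TZVP//B3LYP-D3(BJ)/def2-SVP in the gas phase.

Last, where the step leads. The path ends with a reaction energy that comes to 2.2 kcal/mol in electronic energy between the minima at the two ends of the path at ωB97M-V/def2-TZVP//B3LYP-D3(BJ)/def2-SVP in the gas phase. The same two minima show a reaction energy that comes to 7.6 kcal/mol in electronic energy between the minima at the two ends of the path at B3LYP-D3(BJ)/def2-SVP in the gas phase. The separated molecules give a reaction energy that comes to -3.2 kcal/mol in electronic energy between the separate, relaxed molecules of the two sides at ωB97M-V/def2-TZVP//B3LYP-D3(BJ)/def2-SVP in the gas phase.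

The blind forecast of -4.0 kcal/mol for the reaction energy in electronic energy between the separate, relaxed molecules of the two sides at ωB97M-V/def2-TZVP//B3LYP-D3(BJ)/def2-SVP in the gas phase lies 0.8 kcal/mol under the calculated value and counts as a hit.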